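The bonds to be made and broken are read from the reaction as drawn, `Clc1ccccc1-[c:8]1[n:9][n:1][cH:11][n:2][n:5]1.CO[C:4]#[CH:10]>>CO[C:4]1=[CH:10][C@H:11]2[N:1]=[N:9][C@:8]1(c1ccccc1Cl)[N:5]=[N:2]2`. The step drawn here, read from left to right, is a Diels-Alder reaction of an azine with an alkyne. Two bonds form, C8-C4 and C11-C10, and none breaks. The azine `Clc1ccccc1-[c:8]1[n:9][n:1][cH:11][n:2][n:5]1` is a tetrazine, a six-membered ring that runs C8, N9, N1, C11, N2, N5 and back to C8, with C8 and C11 opposite each other. C8 carries an ortho-chlorophenyl group, C11 a hydrogen atom, and the four ring nitrogen atoms carry no substituent. The alkyne `[CH:10]#[C:4]OC` is methoxyacetylene: C4 bears the methoxy group through its oxygen atom, C10 a hydrogen atom. The new bonds place the methoxy-bearing C4 next to the aryl-bearing C8, and the hydrogen-bearing C10 next to the hydrogen-bearing C11. Within the azine ring, C8-N5, C8-N9, N2-C11 and N1-C11 each drop to a single bond, and N5-N2 and N9-N1 each rise to a double bond. C4-C10, a triple bond in the alkyne, is a double bond in the product. The product `CO[C:4]1=[CH:10][C@H:11]2[N:1]=[N:9][C@:8]1(c1ccccc1Cl)[N:5]=[N:2]2` is bicyclic: C8 and C11 are bridgeheads linked by three bridges of two atoms each, and every ring made of two bridges has six members. C8 now bears four single bonds, to the aryl group, N5, N9 and C4; C11 bears four, to hydrogen, N1, N2 and C10. Geometries from B3LYP-D3(BJ)/def2-SVP; on them electronic energies in the gas phase, barriers from the separated molecules. The barrier of this step: 7.5 kcal/mol at B3LYP-D3(BJ)/def2-SVP; 11.5 kcal/mol at B3LYP-D3(BJ)/def2-TZVP; the move, +4.0 kcal/mol. In its class 182 steps are computed alike, median move +3.0 kcal/mol; eight of ten are found in the span from +2.5 kcal/mol to +4.0 kcal/mol: this step lies at the upper edge of that span. On a next step computed alike the B3LYP-D3(BJ)/def2-SVP barrier and the class's median together estimate the barrier that B3LYP-D3(BJ)/def2-TZVP would give, allowance 1.0 kcal/mol: eight of ten or more of the counted steps lay inside. Before anything is added, this step's two barriers stand 4.0 kcal/mol apart; the median puts the sum at 10.5 kcal/mol, a distance of 1.0 kcal/mol: within the allowance. This step is not among the 182 steps counted.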